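Look at what sits on the reacting carbons of this step, reading straight from the drawing: `C/[C:8](O)=[C:7](\N)[CH2:3][CH:1]=O>>C[C@:8]1(O)[C@@:7](N)([CH:1]=O)[CH2:3]1`. Two carbon-carbon bonds form, a carbon-carbon bond breaks and a carbon-carbon double bond becomes a single bond: this pattern the step shares with the other members of its class, steps that start from one molecule, all from a public data set, all recomputed at one level. The class takes in which changing bonds share an atom and leaves out all else in a structure; in size the members go up to 10 non-hydrogen atoms.

What do you see at C8? A methyl group, a hydroxyl group and a double bond to C7. And at C7? An amino group, drawn on the same side of that double bond as the methyl group. Next to C7 stands C3, a methylene carbon, and C3 is joined to C1, the carbon of an aldehyde group. You are looking at one open chain of five carbons, with the methyl group at one end and the aldehyde group at the other.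

Which bonds change? C3-C1 breaks, and the aldehyde carbon C1 forms a new bond to C7. C3-C8 forms, and C8-C7 drops to a single bond. At the saddle point, C1, C3, C7 and C8 form a ring of four atoms.

What is new in the product? A three-membered carbon ring of C3, C7 and C8. In it, C7 bears the amino group and the aldehyde group, C8 bears the methyl and hydroxyl groups, and both are drawn as stereocentres.

Both barriers count from the minimum at the reactant end of the path, at B3LYP-D3(BJ)/def2-SVP in the gas phase, with geometries and harmonic frequencies of that level; in this class one molecule passes through the saddle point. A barrier with zero-point energy is the electronic barrier plus the change in the energy that vibrations retain at absolute zero. This step has an electronic barrier of 66.8 kcal/mol; with zero-point energy it stands at 65.3 kcal/mol: a correction of -1.5 kcal/mol. Over 257 counted steps of the class: a median correction of -2.0 kcal/mol, -3.1 kcal/mol to -1.3 kcal/mol for four in five; this step's correction lies inside that range. On a further step of the class take 2.0 kcal/mol off the electronic barrier and keep a margin of 1.1 kcal/mol: that held in at least four of five counted steps. Here: 66.8 kcal/mol less 2.0 kcal/mol leaves 64.8 kcal/mol, against 65.3 kcal/mol computed: 0.5 kcal/mol apart, inside the margin.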